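Before any number, look at what hangs on the atoms that react. In `CCC(=O)[C:3]#[N+:7][S-:6]` the carbon C3 carries a carbonyl group, and that carbonyl carbon bears an ethyl group. C3 is triple bonded to N7, which has a formal plus charge, and at the tip sits S6, with a formal minus charge. The partner `[CH2:2]=[O:1]` is as bare as a carbonyl gets: C2 has only hydrogens on it and O1 has nothing further.

With labels, the change is drawn like this: `CCC(=O)[C:3]#[N+:7][S-:6].[CH2:2]=[O:1]>>CCC(=O)[C:3]1=[N:7][S:6][O:1][CH2:2]1`. C3 bonds to C2 and S6 bonds to O1, so a five-membered ring closes, and the ketone side chain stays on C3. C2-O1 drops to a single bond, and C3-N7 is drawn triple on the left and double on the right.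

The step drawn here, read from left to right, is a 1,3-dipolar cycloaddition of a nitrile sulfide to a carbonyl group. This way round is one of two ways in which these two partners could add; calculation alone does not settle which way such partners take in an experiment.

Anyone planning this reaction asks next how high the pass is. And how much does that figure depend on the level chosen? In the calculation the saddle point and the minima on both sides were optimised at B3LYP-D3(BJ)/def2-SVP, and every other level is a single point on those geometries. To keep the bookkeeping plain, unless something else is named, an energy here is an electronic energy at B3LYP-D3(BJ)/def2-SVP in the gas phase and a barrier is counted from the separated molecules.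

The starting figure is a barrier of 7.6 kcal/mol in electronic energy above the separated molecules at B3LYP-D3(BJ)/def2-SVP in the gas phase. A single point on those structures gives a barrier of 9.6 kcal/mol in electronic energy above the separated molecules at B3LYP-D3(BJ)/def2-TZVP//B3LYP-D3(BJ)/def2-SVP in the gas phase. Next in line stands a barrier of 11.9 kcal/mol in electronic energy above the separated molecules at M06-2X/6-31G(d)//B3LYP-D3(BJ)/def2-SVP in the gas phase. Then comes a barrier of 13.0 kcal/mol in electronic energy above the separated molecules at M06-2X/6-311+G(d,p)//B3LYP-D3(BJ)/def2-SVP in the gas phase. The series continues with a barrier of 13.3 kcal/mol in electronic energy above the separated molecules at M06-2X/def2-TZVP//B3LYP-D3(BJ)/def2-SVP in the gas phase. The last entry is a barrier of 11.6 kcal/mol in electronic energy above the separated molecules at ωB97X-D/def2-SVP//B3LYP-D3(BJ)/def2-SVP in the gas phase.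

Now the other end of the path: what does the ring come to against the two starting molecules? The calculation arrives at a reaction energy that comes to -24.7 kcal/mol in electronic energy between the separate, relaxed molecules of the two sides at B3LYP-D3(BJ)/def2-SVP in the gas phase, and next at a reaction energy that comes to -26.5 kcal/mol in electronic energy between the separate, relaxed molecules of the two sides at B3LYP-D3(BJ)/def2-TZVP//B3LYP-D3(BJ)/def2-SVP in the gas phase. The following pair of entries is a reaction energy that comes to -32.0 kcal/mol in electronic energy between the separate, relaxed molecules of the two sides at M06-2X/6-31G(d)//B3LYP-D3(BJ)/def2-SVP in the gas phase and a reaction energy that comes to -28.0 kcal/mol in electronic energy between the separate, relaxed molecules of the two sides at M06-2X/6-311+G(d,p)//B3LYP-D3(BJ)/def2-SVP in the gas phase. The closing pair is a reaction energy that comes to -33.1 kcal/mol in electronic energy between the separate, relaxed molecules of the two sides at M06-2X/def2-TZVP//B3LYP-D3(BJ)/def2-SVP in the gas phase and a reaction energy that comes to -29.6 kcal/mol in electronic energy between the separate, relaxed molecules of the two sides at ωB97X-D/def2-SVP//B3LYP-D3(BJ)/def2-SVP in the gas phase.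

How far does each barrier stand from the one at the geometry's own level? Taking the levels in the same order, with B3LYP-D3(BJ)/def2-SVP as the reference, B3LYP-D3(BJ)/def2-TZVP//B3LYP-D3(BJ)/def2-SVP gives a barrier, counted from the separated molecules, that is 2.0 kcal/mol higher, in electronic energy in the gas phase. Next, with B3LYP-D3(BJ)/def2-SVP as the reference, M06-2X/6-31G(d)//B3LYP-D3(BJ)/def2-SVP gives a barrier, counted from the separated molecules, that is 4.3 kcal/mol higher, in electronic energy in the gas phase. Then, with B3LYP-D3(BJ)/def2-SVP as the reference, M06-2X/6-311+G(d,p)//B3LYP-D3(BJ)/def2-SVP gives a barrier, counted from the separated molecules, that is 5.4 kcal/mol higher, in electronic energy in the gas phase. After that, with B3LYP-D3(BJ)/def2-SVP as the reference, M06-2X/def2-TZVP//B3LYP-D3(BJ)/def2-SVP gives a barrier, counted from the separated molecules, that is 5.7 kcal/mol higher, in electronic energy in the gas phase. Finally, with B3LYP-D3(BJ)/def2-SVP as the reference, ωB97X-D/def2-SVP//B3LYP-D3(BJ)/def2-SVP gives a barrier, counted from the separated molecules, that is 4.0 kcal/mol higher, in electronic energy in the gas phase.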